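The bonds to be made and broken stand in the labelled reaction `C[C:3](=O)[N:4](N)[C:1](C)=[O:2]>>C[C:3](=O)[O:2]/[C:1](C)=[N:4]/N`: C3-O2 forms and N4-C3 breaks. A class here gathers steps in which the same bonds change; in this step a carbon-oxygen bond forms, a carbon-nitrogen bond breaks, a carbon-nitrogen single bond becomes a double bond and a carbon-oxygen double bond becomes a single bond; its fellow members are steps that start from one molecule, from two public data sets, recomputed here. Membership goes by the changing bonds and by which of them share an atom, not by what else the molecule bears; the largest member has 10 non-hydrogen atoms. The reactant is a hydrazine with two unlike nitrogens. N4 carries two acetyl groups and the terminal amino group, and the amino nitrogen bears two hydrogens beside its bond to N4. C1 and C3 are the carbonyl carbons of these acetyl groups, each with a methyl group, and both are singly bonded to N4. O2 is the carbonyl oxygen on C1. In the reactant C3 and O2 stand at the two ends of the chain C3, N4, C1, O2, three bonds apart, and the new bond joins these ends. At the saddle point these four reacting atoms form a ring of four atoms. The acetyl group of C3 has nitrogen as its partner in the reactant and oxygen in the product. N4-C1 rises to a double bond, and C1-O2 drops to a single bond. The product is an acetate ester: O2 now links C1 to the acetyl group of C3. C1 bears its methyl group, O2 and the double bond to N4, and N4 bears the double bond and the amino group. Both barriers count from the minimum at the reactant end of the path, at B3LYP-D3(BJ)/def2-SVP, with geometries and harmonic frequencies of that level, as an ideal gas at 298.15 K and 1 atm; in this class one molecule passes through the saddle point. The Gibbs free energy of activation is the electronic barrier plus the changes in zero-point energy and thermal enthalpy, plus the entropy term, which is minus the temperature times the change in entropy. For this step the calculation gives 40.1 kcal/mol in electronic energy and 38.7 kcal/mol in free energy: its correction is -1.4 kcal/mol. Among 111 steps of this class the correction runs from -3.1 kcal/mol to -1.1 kcal/mol in four cases of five, with -2.3 kcal/mol as its median; the step told here lies inside that range. A margin of 1.2 kcal/mol around the electronic barrier less 2.3 kcal/mol took in at least four in five of these steps: keep it for a further step. For this step the median correction gives 37.8 kcal/mol, the computed barrier 38.7 kcal/mol: a gap of 0.9 kcal/mol, inside the margin.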